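Notes on this step, starting with the groups at the reacting atoms as drawn: `C1C[C:4](=[CH2:9])[C:8]1=[CH2:5].CC[C:6](C)=[S:7]>>CC[C@@:6]1(C)[CH2:5][C:8]2=[C:4](CC2)[CH2:9][S:7]1`. As drawn, from left to right, this step is a hetero-Diels-Alder reaction of a diene with a thiocarbonyl compound. On the left, the diene is a four-membered carbon ring in which the neighbouring ring atoms C4 and C8 each carry an exocyclic methylene group: C9 on C4, C5 on C8. The remaining two ring atoms are methylene groups that link C4 and C8 round the far side of the ring. C5 and C9 are terminal carbons with two hydrogens each. The thiocarbonyl compound has C6 double-bonded to S7, and C6 also carries a methyl group and an ethyl group. On the right stands one molecule, with a six-membered ring running C6, C5, C8, C4, C9, S7 and fused to the four-membered ring at C4 and C8. Two bonds form: C5-C6 forms and C9-S7 forms. No pair of atoms loses its bond altogether. C6-S7 drops to a single bond, C4-C9 drops to a single bond, C5-C8 drops to a single bond, and C8-C4 rises to a double bond. C6 ends up with four different groups, methyl, ethyl, C5 and S7, and the product is drawn with one configuration there. The comparison is of electronic energies in the gas phase; by reaction energy is meant the difference between the separate, relaxed molecules of the two sides; the two levels differ in how the energy is computed, not in the structures: the geometries are those of B3LYP-D3(BJ)/def2-SVP. The reaction energy of this step is -37.5 kcal/mol at B3LYP-D3(BJ)/def2-SVP, -31.4 kcal/mol at B3LYP-D3(BJ)/def2-TZVP; that is a shift of +6.1 kcal/mol. Over 160 counted steps of this class, shifts run from +4.4 kcal/mol to +6.3 kcal/mol in eight cases of ten, with a median of +5.4 kcal/mol; this step, one of those counted, lies inside that span. On a further step of the class, the estimate of the reaction energy at B3LYP-D3(BJ)/def2-TZVP is the value at B3LYP-D3(BJ)/def2-SVP plus 5.4 kcal/mol, with a margin of 1.0 kcal/mol, that span's farthest reach from its median; what the margin covers is the shift's spread among the counted steps, not the error of either level. For this step the rule yields -37.5 kcal/mol plus 5.4 kcal/mol, that is -32.1 kcal/mol; the value computed at B3LYP-D3(BJ)/def2-TZVP is -31.4 kcal/mol, 0.7 kcal/mol away, inside the margin; if the 5.4 kcal/mol is left out, the gap comes to 6.1 kcal/mol. B3LYP-D3(BJ)/def2-TZVP puts this step's reaction energy too high: on the same geometries ωB97M-V/def2-TZVP gives -40.1 kcal/mol.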